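On the left of `N#CC[C:10](=[O:6])[CH:9]=[C:3]=[O:2].C1C[C:8](=[O:1])C1>>N#CC[C:10]1=[CH:9][C:3](=[O:2])[O:1][C:8]2(CCC2)[O:6]1`, C10 is a ketone carbon: it carries O6, a cyanomethyl group and C9. C9 bears one hydrogen and is joined to C3, the central carbon of a ketene, with O2 at the end of that unit. The second partner is a four-membered ring ketone: C8 is its carbonyl carbon, O1 its oxygen, and two ring methylene groups flank C8.

What has to happen? Read the right side. C8 now bears two oxygens, O1 and O6, plus its two ring carbons. C3 has picked up O1, and O2 is doubly bonded to C3 on both sides of the arrow. Two bonds form, O6-C8 and C3-O1, in the same step, and each runs from an oxygen of one partner to a carbon of the other. No bond breaks as drawn. Bookkeeping: outside the cyano group the left side has four double bonds, the right side has two, and the two new single bonds make up the difference. C10 ends with a double bond to C9 and a single bond to O6. No atom leaves: C9 keeps its hydrogen, and the cyanomethyl group stays on C10 with its cyano group unchanged. The drawing needs one closed loop of curved arrows through O6, C8, O1, C3, C9 and C10.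

The product `N#CCC1=CC(=O)OC2(CCC2)O1` has a six-membered ring holding two oxygen atoms, and the four-membered ring is still there, sharing one carbon with it. The question now is the height of the saddle point on the way to this product.

Each number in a solvent rests on single points at the gas-phase geometries, in electronic energy at B3LYP-D3(BJ)/def2-SVP, and is set against the gas phase; the barrier is counted from the complex of the two partners; up to 0.5 kcal/mol counts as about the same. The calculation finds a barrier of 5.8 kcal/mol in the gas phase. With the conductor-like model, acetonitrile raises the barrier by 0.4 kcal/mol; toluene raises it by 0.3 kcal/mol: both count as about the same as in the gas phase. With SMD, acetonitrile leaves the barrier unchanged to the tenth of a kcal/mol; toluene leaves it unchanged to the tenth of a kcal/mol: both count as about the same as in the gas phase. For each solvent the two continuum models, the conductor-like one and SMD, give barriers within 0.5 kcal/mol of each other. By charge is meant the IAO charge. The labelled atoms are the ketene carbons C3 and C9, the ketene oxygen O2, the ketone carbon C10 with its oxygen O6, and the ring carbonyl carbon C8 with its oxygen O1; O6-C8 forms, C3-O1 forms, C10-C9 rises to a double bond, and O6-C10, C9-C3 and C8-O1 each drop to a single bond. At the transition state the labelled atoms bear about as much charge, signs aside, as at the reactant end of the path. Take 100 steps computed alike whose labelled atoms bear about as much charge, signs aside, at the transition state: acetonitrile in the conductor-like model lowers the barrier in 51 of them, leaves it about the same in 33 and raises it in 16; this step is among the 33 with about the same barrier; in SMD acetonitrile leaves this step's barrier about the same.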